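`CC(=O)N/[CH:7]=[CH:3]/[O:8][CH2:9]/[CH:6]=[CH:5]\C`

Two bonds define this rearrangement: C7-C5 forms and O8-C9 breaks. The substrate is `CC(=O)N/[CH:7]=[CH:3]/[O:8][CH2:9]/[CH:6]=[CH:5]\C`, an allyl vinyl ether in which O8 links the vinyl carbon C3 to the methylene carbon C9. The vinyl end C7 carries the acetamide nitrogen, and the allyl end C5 carries a methyl group. The product is `CC(=O)N[C@@H:7]([C@H:5](C)[CH:6]=[CH2:9])[CH:3]=[O:8]`. The drawn structures show four further changes. C3-O8 rises to a double bond and becomes the aldehyde carbonyl. C9-C6 rises to a double bond and gives the terminal vinyl group. C7-C3 drops to a single bond. C6-C5 drops to a single bond. Both C7 and C5 become stereocentres in the product. In the calculation the reacting atoms form a ring of six atoms at the transition state, and its shape is a boat.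

The structures leave several questions open. Do the carbon-carbon bond and the carbon-oxygen bond change together, or one after the other? Where on the path does the transition state lie? How high is the barrier?

Two conventions are needed to follow the path. For the energies, the level is B3LYP-D3(BJ)/def2-SVP in the gas phase and the energies are given in electronic energy, unless something else is named; a barrier is counted from the minimum at the reactant end of the path. For the bonds, by bond order is meant the Wiberg bond order in the IAO basis, by charge the IAO charge.

The place to look on the way up is the ether linkage at C9, set against the gap between the two carbon termini. The computed path shows that 26% into the stretch of the path in which the bonds change, the electronic energy at B3LYP-D3(BJ)/def2-SVP in the gas phase stands at 26.0 kcal/mol above the minimum at the reactant end of the path; C7-C5 is 2.67 Å long (bond order 0.12), O8-C9 is 1.92 Å long (0.50).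

The question of where the top of the path lies comes next. According to the calculation, the transition state comes at 38% of the stretch of the path in which the bonds change. Measured on the bonds themselves, judged by how far the bond changes have come, the transition state is central. The height of this point is a barrier in electronic energy above the minimum at the reactant end of the path at B3LYP-D3(BJ)/def2-SVP in the gas phase that comes to 27.5 kcal/mol. A single-point energy on the same geometry gives a barrier in electronic energy above the minimum at the reactant end of the path at ωB97M-V/def2-TZVP//B3LYP-D3(BJ)/def2-SVP in the gas phase that comes to 34.8 kcal/mol.

Beyond the top, the same pair of contacts is worth a second reading, now with attention to the distance between C7 and C5 and to what remains between O8 and C9. Here, 52% into the stretch of the path in which the bonds change, the electronic energy at B3LYP-D3(BJ)/def2-SVP in the gas phase stands at 26.1 kcal/mol above the minimum at the reactant end of the path; C7-C5 is 2.41 Å long (bond order 0.34), O8-C9 is 2.26 Å long (0.18).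

What these points establish is limited to the two bonds drawn as formed and broken. The four bonds that change only their order are not followed individually in this account, and nothing is claimed about their timing.

There remains the sequence of the two principal events. The progress of each bond locates it: O8-C9 is half changed at 28% of the stretch of the path in which the bonds change, and C7-C5 is half changed at 63% of that stretch. As to the form of the path, the path runs in one stage. On the ordering, the computed result is that along the path C7-C5 lags behind O8-C9.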